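Student: What does "the barrier" of this step actually mean, when I keep seeing several numbers for one saddle point?

Tutor: Let us begin with the drawing: `O=[C:7]=[C:1](c1ncco1)c1ncco1.CO[C:5]#[CH:4]>>CO[C:5]1=[CH:4][C:1](c2ncco2)(c2ncco2)[C:7]1=O`. On the left, C7 carries the oxygen and is double-bonded to C1, and C1 bears two oxazole rings. In the partner, C5 bears the methoxy group and C4 bears a hydrogen, and C5-C4 is a triple bond. Two bonds form, C1-C4 and C7-C5. C1-C7 drops to a single bond, and C5-C4 is drawn double in the product.

The step drawn here, read from left to right, is a [2+2] cycloaddition of a ketene with an alkyne to a cyclobutenone.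

So what is open? How high is the saddle point above the starting molecules? What happens to that figure when the kind of energy changes? And what happens when the method changes while the geometries stay?

We need one convention for the start: unless the sentence names something else, read every energy as electronic energy at ωB97M-V/def2-TZVP on geometries from B3LYP-D3(BJ)/def2-SVP in the gas phase and every barrier as measured from the separated molecules. Counted that way, the step has a 21.8 kcal/mol barrier in electronic energy above the separated molecules at ωB97M-V/def2-TZVP//B3LYP-D3(BJ)/def2-SVP in the gas phase.

Now go through the kinds of energy. Zero-point energy is the vibrational energy that a molecule keeps even in its lowest vibrational state. With that term included, the step has a 22.2 kcal/mol barrier in electronic energy with zero-point energy above the separated molecules at ωB97M-V/def2-TZVP//B3LYP-D3(BJ)/def2-SVP in the gas phase. The same comparison can be made on the geometry's own method: at B3LYP-D3(BJ)/def2-SVP in the gas phase, electronic energy with zero-point energy in place of electronic energy moves the barrier, counted from the separated molecules, by 0.4 kcal/mol: the two values count as about the same.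

Enthalpy is the next kind, and the calculation arrives at a 21.5 kcal/mol barrier in enthalpy above the separated molecules at ωB97M-V/def2-TZVP//B3LYP-D3(BJ)/def2-SVP in the gas phase. Beside it stands a second comparison: at B3LYP-D3(BJ)/def2-SVP in the gas phase, enthalpy in place of electronic energy moves the barrier, counted from the separated molecules, by 0.3 kcal/mol: the two values count as about the same.

Free energy comes next, where the step has a 35.8 kcal/mol barrier in free energy (harmonic, 1 atm) above the separated molecules at ωB97M-V/def2-TZVP//B3LYP-D3(BJ)/def2-SVP in the gas phase. At B3LYP-D3(BJ)/def2-SVP in the gas phase, free energy (harmonic, 1 atm) in place of electronic energy raises the barrier, counted from the separated molecules, by 14.0 kcal/mol.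

The treatment of the low modes is a further choice, and it brings a 35.7 kcal/mol barrier in free energy (low modes after Grimme, 1 atm) above the separated molecules at ωB97M-V/def2-TZVP//B3LYP-D3(BJ)/def2-SVP in the gas phase. At B3LYP-D3(BJ)/def2-SVP in the gas phase, free energy (low modes after Grimme, 1 atm) in place of electronic energy raises the barrier, counted from the separated molecules, by 13.9 kcal/mol.

The standard state is another choice. Taken alone, it brings a 33.9 kcal/mol barrier in free energy (harmonic, 1 M) above the separated molecules at ωB97M-V/def2-TZVP//B3LYP-D3(BJ)/def2-SVP in the gas phase. At B3LYP-D3(BJ)/def2-SVP in the gas phase, free energy (harmonic, 1 M) in place of electronic energy raises the barrier, counted from the separated molecules, by 12.1 kcal/mol.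

With both choices made, the step has a 33.8 kcal/mol barrier in free energy (low modes after Grimme, 1 M) above the separated molecules at ωB97M-V/def2-TZVP//B3LYP-D3(BJ)/def2-SVP in the gas phase. At B3LYP-D3(BJ)/def2-SVP in the gas phase, free energy (low modes after Grimme, 1 M) in place of electronic energy raises the barrier, counted from the separated molecules, by 12.0 kcal/mol.

Now keep the structures and vary the method. With the saddle point and the minima on both sides kept as optimised at B3LYP-D3(BJ)/def2-SVP, the barrier in electronic energy above the separated molecules in the gas phase comes to 13.1 kcal/mol at B3LYP-D3(BJ)/def2-SVP, 10.5 kcal/mol at B3LYP-D3(BJ)/6-31G(d), 13.7 kcal/mol at PBE0-D3(BJ)/def2-TZVP, 20.4 kcal/mol at ωB97X-D/6-311+G(d,p) and 21.8 kcal/mol at ωB97M-V/def2-TZVP.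

Taken one at a time, in electronic energy in the gas phase, the change from B3LYP-D3(BJ)/def2-SVP to B3LYP-D3(BJ)/6-31G(d)//B3LYP-D3(BJ)/def2-SVP lowers the barrier, counted from the separated molecules, by 2.6 kcal/mol. Next, in electronic energy in the gas phase, the change from B3LYP-D3(BJ)/def2-SVP to PBE0-D3(BJ)/def2-TZVP//B3LYP-D3(BJ)/def2-SVP moves the barrier, counted from the separated molecules, by 0.6 kcal/mol: the two values count as about the same. Then, in electronic energy in the gas phase, the change from B3LYP-D3(BJ)/def2-SVP to ωB97X-D/6-311+G(d,p)//B3LYP-D3(BJ)/def2-SVP raises the barrier, counted from the separated molecules, by 7.3 kcal/mol.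

And where does the step lead?

The path ends with a -41.0 kcal/mol reaction energy in electronic energy between the minima at the two ends of the path at B3LYP-D3(BJ)/def2-SVP in the gas phase.

The calculation also has a -42.0 kcal/mol reaction energy in electronic energy between the minima at the two ends of the path at ωB97M-V/def2-TZVP//B3LYP-D3(BJ)/def2-SVP in the gas phase.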